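Which groups sit on the reacting atoms, and what can be trusted from the drawing alone? The step is drawn as `C([N:9](C(C)C)CCN(C(=O)N(C)C)c1nc(cc(C)c1)C)(C)C.[Br:6][CH2:3]C=C>>[N+:9](CCN(c1cc(cc(n1)C)C)C(N(C)C)=O)([CH2:3]C=C)(C(C)C)C(C)C.[Br-:6]`. N9 bears two isopropyl groups and a two-carbon chain. That chain ends at a nitrogen that carries a carbonyl group and a pyridine ring with two methyl groups. C3 bears Br6 and a vinyl group. On the left both partners are neutral; on the right N9 carries a positive formal charge and Br6 stands alone as bromide. The bond N9-C3 forms and the bond C3-Br6 breaks.

In kind, the step is a halide displacement at carbon by a tertiary amine.

The forecaster reasoned that charge would separate between the two neutral partners. It reasoned that only the attraction within the ion pair would offset that cost. The vinyl group and the good leaving group were expected to help somewhat. The forecaster expected the branched groups on N9 to push the barrier up and to keep the forming bond long. The forecaster pictured a late, ionic transition state with C3-Br6 strongly stretched.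

Each of these claims needs checking. How far apart are C3 and Br6 in the reactant and at the transition state? The optimised structures have C3-Br6 of length 1.96 Å in the path's first minimum and C3-Br6 at 2.54 Å at the saddle point. The guess of 2.50 Å for C3-Br6 is 0.04 Å shorter than the calculated value.

The forming bond needs the same check. The calculation sets N9-C3 at 2.09 Å in the transition structure beside N9-C3 at 1.52 Å in the path's last minimum. The blind guess of 2.10 Å for N9-C3 at the saddle point is 0.01 Å longer than the calculated value.

How much bonding do those distances carry? GFN2-xTB yielded the Wiberg bond orders and the charges. The saddle point has N9-C3 with a bond order of 0.31 at the transition state and C3-Br6 with a bond order of 0.47. How straight is the line through the three reacting atoms? The computed structure has N9-C3-Br6 at 159° in the transition structure. Which partner gives electrons? The substrate has given up charge at the saddle point, and the allyl bromide has taken up charge at the transition state.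

One question remains open, and it is the one a drawing cannot settle: how large is the barrier?

The source of both geometries and energies is the neural network potential OrbMol v2. Counting starts at the partners' complex, in gas-phase free energy (298 K and 1 atm, low modes treated after Grimme), if nothing else is said. The calculation shows a barrier of 33.9 kcal/mol. The blind guess of 24.0 kcal/mol for the barrier lies 9.9 kcal/mol under the calculated value. The barrier comes from a single starting conformer. The potential imitates ωB97M-V with def2-TZVPD.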